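`C[CH:5]=[O:2].C=C(C)[CH:1](C)[NH2:7]`

Which bonds have to be made and broken around C1, N7, C5 and O2 when you read this reaction: `C[CH:5]=[O:2].C=C(C)[CH:1](C)[NH2:7]>>[H]/[N:7]=[C:1](/C)C(=C)C.C[CH2:5][OH:2]`? The steps of one class all share one pattern of changing bonds between the same elements; in this step a carbon-hydrogen bond forms, a hydrogen-oxygen bond forms, a carbon-hydrogen bond breaks, a hydrogen-nitrogen bond breaks, a carbon-nitrogen single bond becomes a double bond and a carbon-oxygen double bond becomes a single bond; the members are steps that start from two molecules, taken from a public data set and computed anew. The class takes in which changing bonds share an atom and leaves out all else in a structure; in size the members go up to 9 non-hydrogen atoms. Start with the partners. What is the aldehyde? It is acetaldehyde: its carbonyl carbon C5 bears a methyl group and one hydrogen and is double-bonded to O2. And the amine? It is a primary amine. Its C1 bears a methyl group, H1, N7 and an isopropenyl group, whose own double bond runs to a methylene end, and N7 bears H7 and one further hydrogen. Now you can name the changes by their labels. On the carbon side, H1-C1 breaks and C5-H1 forms. On the nitrogen side, H7-N7 breaks and O2-H7 forms. C1-N7 rises to a double bond, and C5-O2 drops to a single bond. How many atoms make up the ring? At the saddle point C1, H1, C5, O2, H7 and N7 form a ring of six atoms. What do you get? You get ethanol, where C5 now bears the former H1 and O2 bears the former H7, and an imine, where N7 bears one hydrogen and has its new double bond to C1. Geometries from B3LYP-D3(BJ)/def2-SVP; on them electronic energies in the gas phase, barriers from the separated molecules. From B3LYP-D3(BJ)/def2-SVP to ωB97M-V/def2-TZVP this step's barrier goes from 21.3 kcal/mol to 31.9 kcal/mol: by +10.6 kcal/mol. Among the 47 steps of its class computed alike the median move is +9.7 kcal/mol; between +8.6 kcal/mol and +10.5 kcal/mol lie eight of ten: this step lies over the upper end of that span. Take the barrier at B3LYP-D3(BJ)/def2-SVP of a next step computed alike and add the median of its class; the barrier at ωB97M-V/def2-TZVP should lie within 1.1 kcal/mol of that: it held in eight of ten or more of these steps. If nothing is added, this step's barrier at B3LYP-D3(BJ)/def2-SVP is 10.6 kcal/mol off the one at ωB97M-V/def2-TZVP; with the median added the sum reads 31.0 kcal/mol and misses by 0.9 kcal/mol: within the allowance; that allowance is the span's longer side from the median: a step can lie beyond the end nearer the median and within the allowance. This step is one of the 47 steps counted.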